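In `COC(=O)[c:5]1[n:6][n:3][cH:2][n:11][n:10]1.C[Si](C)(C)[C:7]#[CH:9]>>COC(=O)[C@@:5]12[N:6]=[N:3][C@@H:2]([N:11]=[N:10]1)[CH:9]=[C:7]2[Si](C)(C)C`, a methyl ester group stands on C5 of the azine and a hydrogen on C2, while a trimethylsilyl group stands on C7 of the alkyne and a hydrogen on C9.

As drawn, from left to right, this step is a Diels-Alder reaction of an azine with an alkyne.

The azine is a six-membered ring of two carbons and four nitrogens. C5 and C2 stand opposite each other in it, and each has two ring nitrogens as neighbours: N6 and N10 on C5, N3 and N11 on C2. These nitrogens form two adjacent pairs, N6 with N3 and N10 with N11. The carbonyl carbon of the ester is bonded directly to C5, and the silicon directly to C7. The alkyne is terminal, with C9 as its unsubstituted end and C7-C9 as its triple bond.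

Two bonds form, both between the molecules: C5-C7 joins the two atoms that carry the groups, and C2-C9 joins the two that carry hydrogen. C7-C9 drops to a double bond. In the azine ring, C5-N6, C5-N10, N3-C2 and N11-C2 drop to single bonds, while N6-N3 and N10-N11 rise to double bonds. New in the product is a bicyclic skeleton, with C5 and C2 as bridgeheads linked by three bridges of two atoms each. C5 now bears the ester group, N6, N10 and C7; C2 bears its hydrogen, N3, N11 and C9; C7 is an alkene carbon with the trimethylsilyl group, and C9 an alkene carbon with its hydrogen.

In the steps of this class two molecules meet at the saddle point; either barrier is a height above the separated molecules; energies, harmonic frequencies and geometries are from B3LYP-D3(BJ)/def2-SVP, each gas ideal, 1 atm, 298.15 K. From electronic to Gibbs free energy a barrier adds three changes: zero-point energy, thermal enthalpy, and entropy times minus the temperature. The correction of +14.9 kcal/mol carries this step's electronic barrier, 8.5 kcal/mol, to the barrier in free energy, 23.4 kcal/mol. The entropy term alone comes to +14.4 kcal/mol: at the saddle point two molecules move as one unit, and free motion has turned into vibration. 182 of this class's steps give a median correction of +14.5 kcal/mol; their middle four fifths span +12.5 kcal/mol to +16.4 kcal/mol; the step told here lies inside that range. Adding 14.5 kcal/mol to the electronic barrier of each of these steps gave the one in free energy to within 2.0 kcal/mol in at least four cases in five: the margin to keep. This step's own sum, 23.0 kcal/mol, misses the computed 23.4 kcal/mol by 0.4 kcal/mol: inside the margin.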